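Which bonds change in `C[SiH:7](C)[CH2:3][C:4](c1ccc(Br)cc1)=[O:5]>>C[SiH:7](C)[O:5][C:4](c1ccc(Br)cc1)=[CH2:3]`, and how should I read the barrier of this step?

The bond to be made is Si7-O5, and the bond to be broken is Si7-C3. The step drawn here, read from left to right, is a 1,3-shift of a silyl group from carbon to oxygen.

Start with the reactant, the ketone `C[SiH:7](C)[CH2:3][C:4](=[O:5])c1ccc(Br)cc1`. Its carbonyl group is C4 doubly bonded to O5, and O5 has no other neighbour. C4 has two further neighbours: C3 and an aromatic ring of six carbons. That ring carries a bromine atom para to C4, and neither the ring nor the bromine is among the atoms whose bonds change. C3 is a methylene carbon: it bears two hydrogens and is bonded to both C4 and Si7. Si7 has four substituents: C3, two methyl groups and one hydrogen atom. Read along the chain Si7-C3-C4-O5, and you find silicon and oxygen at its two ends, with no bond between them in the reactant.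

Two further bonds change order in the same step. C3-C4 rises to a double bond. C4-O5 drops to a single bond.

What is new in the product, `[CH2:3]=[C:4]([O:5][SiH:7](C)C)c1ccc(Br)cc1`, is this: O5 now bears Si7 and links it to C4, while C3 is a terminal methylene carbon, double-bonded to C4 and with no bond to silicon. Si7 still bears its two methyl groups and its hydrogen atom, and C4 still bears the bromine-carrying ring. Reactant and product contain the same atoms, and one molecule gives one molecule.

Both barriers are electronic energies in the gas phase, counted from the reactant at its lowest located minimum, on geometries from B3LYP-D3(BJ)/def2-SVP. This step's barrier is 30.1 kcal/mol at M06-2X/def2-TZVP and 29.7 kcal/mol at ωB97M-V/def2-TZVP: it moves by -0.4 kcal/mol. The class's own record, 118 steps computed alike: a median move of -0.6 kcal/mol, eight of ten from -0.9 kcal/mol to -0.4 kcal/mol: this step lies at the upper edge of that span. For a next step of this class computed alike: add the class's median to the barrier at M06-2X/def2-TZVP and allow for 0.3 kcal/mol: in eight of ten or more of these steps the sum lay that near the barrier at ωB97M-V/def2-TZVP. For this step the sum is 29.5 kcal/mol and the barrier at ωB97M-V/def2-TZVP 29.7 kcal/mol: 0.2 kcal/mol apart, within the allowance; with nothing added the two barriers lie 0.4 kcal/mol apart; this step is one of the 118 steps counted.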